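Start with what the drawings settle. The methyl member runs as `[CH2:9]=[NH+:4][CH2-:8].C[CH:5]=[CH2:2]>>C[C@@H:5]1[CH2:8][NH:4][CH2:9][CH2:2]1`, and the acetamido member runs as `[CH2:9]=[NH+:4][CH2-:8].CC(=O)N[CH:5]=[CH2:2]>>CC(=O)N[C@H:5]1[CH2:8][NH:4][CH2:9][CH2:2]1`. The dipole `[CH2:9]=[NH+:4][CH2-:8]` is common to both, with N4 between its two carbon ends, C8 and C9. The alkene is what differs: `[CH2:2]=[CH:5]C` in one member, `[CH2:2]=[CH:5]NC(C)=O` in the other. The changed group stands directly on C5, an atom that gains a bond. It is a methyl group in one case; in the other it is an acetamido group, joined to C5 through its nitrogen. The other alkene carbon, C2, is a plain methylene end. Two bonds form, C9-C2 and C8-C5, and C2-C5 drops to a single bond, as does N4-C9. The product is a ring of five atoms.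

What must a sceptic ask next? How high is each barrier, and what separates the two?

The forecaster reasoned that the methyl group would help the alkene little, as the dipole itself should be the electron-rich partner. It argued that the acetamido alkene would be polarized, with C5 partly positive and C2 partly negative. It mistook C8 for the nucleophilic end and C9 for the electrophilic end, though the ends of this symmetric dipole are equivalent, and on that premise expected C8 to bond to C5 and C9 to bond to C2. The forecaster pictured the amide oxygen within reach of the N-H on N4, a contact that should help further. It concluded that the acetamido member would have the lower barrier, and it guessed how wide the gap would be.

Here the level is ωB97M-V/def2-TZVP//B3LYP-D3(BJ)/def2-SVP in the gas phase, energies are told in electronic energy and a barrier is measured from the separated molecules, save where something else is named. As for the ranking of the two members, the blind forecast that the acetamido member would have the lower barrier holds: the barrier in electronic energy above the separated molecules at ωB97M-V/def2-TZVP//B3LYP-D3(BJ)/def2-SVP in the gas phase for the methyl member, 1.7 kcal/mol, is higher than that for the acetamido member, 0.4 kcal/mol. The blind forecast of 3.0 kcal/mol for the gap by which the acetamido member would lie below the other, both barriers taken in electronic energy above the separated molecules at ωB97M-V/def2-TZVP//B3LYP-D3(BJ)/def2-SVP in the gas phase, came out 1.7 kcal/mol too large, which counts as a hit. In the calculation, the barrier in electronic energy above the separated molecules at ωB97M-V/def2-TZVP//B3LYP-D3(BJ)/def2-SVP in the gas phase of the acetamido member lies 1.3 kcal/mol below that of the methyl member.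

Can the transition states say anything about that gap? A comparison of bonds needs its terms: the bond orders are of Wiberg's kind, in the IAO basis and the charges are IAO charges, at B3LYP-D3(BJ)/def2-SVP. How far has C8-C5, the bond at the changed carbon, come against C9-C2 in each member? At the transition state of the methyl member, C9-C2 and C8-C5 are about equally far along, and at the transition state of the acetamido member, C9-C2 and C8-C5 are about equally far along. And where on the path do these saddle points stand? The transition state is early in both members. What of the other atoms and the progress of the bonds from one member to the other? The two members are about the same in the share of its change in bond order that C9-C2 has made, the share of its change in bond order that C8-C5 has made, the charge on C9, the charge on C8 and the charge on C2, all at the transition state.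

That leaves the atom that carries the group. What charge sits on C5? The charge on C5 at the transition state of the acetamido member, -0.10 e, is more positive than that at the transition state of the methyl member, -0.14 e.

Where does the step end? In the calculation, the reaction energy in electronic energy between the separate, relaxed molecules of the two sides at ωB97M-V/def2-TZVP//B3LYP-D3(BJ)/def2-SVP in the gas phase for the methyl member, -72.0 kcal/mol, and that for the acetamido member, -71.2 kcal/mol, are about the same.

One check remains for a sceptic: does the order of the members hang on the level used for the energies? The barrier in electronic energy above the separated molecules at B3LYP-D3(BJ)/def2-SVP in the gas phase for the acetamido member, -2.9 kcal/mol, is lower than that for the methyl member, -0.5 kcal/mol.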